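Student: For the step `Fc1c(F)c(F)c(/[C:3]([CH3:1])=[CH:5]/[CH:2]=[O:7])c(F)c1F>>Fc1c(F)c(F)c([C:3](=[CH2:1])/[CH:5]=[CH:2]\[OH:7])c(F)c1F`, how high is the barrier, and what does its transition state look like?

Tutor: Let us begin with someone who has only the drawings and no computer. The forecaster thought that the methyl group on C3 and the aldehyde arm would sit on the same side of the C3-C5 double bond and that the two ends could meet without any twisting of the conjugated chain.

As drawn, from left to right, this step is a [1,5] sigmatropic shift of hydrogen from a methyl group, cis to the carbonyl group, to the oxygen of an enone or enal, giving a dienol.

Now read the drawing with me. C3 carries the methyl carbon C1 and a pentafluorophenyl group, and C3 is double-bonded to C5. C5 is joined to the aldehyde carbon C2, which carries O7. H1 leaves C1 and goes to O7, so H1-C1 breaks and H1-O7 forms. Along the chain, C1-C3 rises to a double bond, C3-C5 drops to a single bond, C5-C2 rises to a double bond and C2-O7 drops to a single bond.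

From here the forecaster turned to the cost of the step. The forecaster reasoned that the step would have to stretch a strong carbon-hydrogen bond while the new oxygen-hydrogen bond was only partly formed. It reasoned that the ring of atoms would also have to flatten and compress. The forecaster judged that the pentafluorophenyl group could lower the barrier a little, but that it would stand off the direct path of the hydrogen. From these costs the forecaster inferred a figure for the barrier.

The forecaster then pictured the transition state. It assumed that the dienol would be the less stable tautomer. It reasoned that the breaking bond would therefore be stretched more than the forming bond would be compressed. The forecaster judged that the transition state would be central because transfer geometries of this kind would look symmetric. The forecaster guessed a length for H1-C1 and another for H1-O7.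

Now we can open the calculation. For the energies that come next, unless the sentence names something else, read every energy as electronic energy at ωB97M-V/def2-TZVP on geometries from B3LYP-D3(BJ)/def2-SVP in the gas phase and every barrier as measured from the minimum at the reactant end of the path.

Take the surrounding medium to begin with. At B3LYP-D3(BJ)/def2-SVP, in electronic energy, the SMD (solvation model based on density) continuum model of toluene in place of the gas phase moves the barrier, counted from the reactant at its lowest located minimum, by 0.4 kcal/mol: the two values count as about the same. At B3LYP-D3(BJ)/def2-SVP, in electronic energy, a conductor-like polarizable continuum model of toluene in place of the gas phase moves the barrier, counted from the reactant at its lowest located minimum, by 0.4 kcal/mol: the two values count as about the same. At B3LYP-D3(BJ)/def2-SVP, in electronic energy, the SMD (solvation model based on density) continuum model of acetonitrile in place of the gas phase moves the barrier, counted from the reactant at its lowest located minimum, by 0.7 kcal/mol: the two values count as about the same. At B3LYP-D3(BJ)/def2-SVP, in electronic energy, a conductor-like polarizable continuum model of acetonitrile in place of the gas phase moves the barrier, counted from the reactant at its lowest located minimum, by 0.8 kcal/mol: the two values count as about the same.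

Then comes the method, which answers your question on height. Level after level on the same structures (the saddle point and the minima on both sides, from B3LYP-D3(BJ)/def2-SVP), the barrier in electronic energy above the minimum at the reactant end of the path in the gas phase reads 27.0 kcal/mol at B3LYP-D3(BJ)/def2-SVP, 30.2 kcal/mol at ωB97X-D/6-311+G(d,p), 29.0 kcal/mol at ωB97X-D/def2-SVP, 29.8 kcal/mol at ωB97X-D/def2-TZVP and 29.8 kcal/mol at ωB97M-V/def2-TZVP. The blind forecast of 38.0 kcal/mol for the barrier in electronic energy above the minimum at the reactant end of the path at ωB97M-V/def2-TZVP//B3LYP-D3(BJ)/def2-SVP in the gas phase turned out 8.2 kcal/mol too high.

Your second question takes us to the structure at the top of the climb. The path has a single stage, and the saddle point carries a single imaginary frequency of 1786i cm-1. Let us take the bond that breaks. The reactant has H1-C1 measuring 1.10 Å at the reactant end of the path. The optimised saddle point has H1-C1 measuring 1.40 Å at the transition state. The forecast of 1.38 Å for H1-C1 turned out 0.02 Å too short, which counts as a hit.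

Now go to the oxygen side. The hydroxyl group of the dienol has H1-O7 measuring 0.97 Å at the product end of the path. The saddle point has H1-O7 measuring 1.24 Å at the transition state. The forecast of 1.28 Å for H1-O7 turned out 0.04 Å too long, which counts as a hit.

What about the charges on the three atoms at the centre of the transfer? Here the bond orders are of Wiberg's kind, in the IAO basis and the charges are IAO charges, at B3LYP-D3(BJ)/def2-SVP. The calculation starts from H1 with a charge of 0.17 e at the reactant end of the path, C1 with a charge of -0.39 e and O7 with a charge of -0.39 e. The saddle point then has H1 with a charge of 0.27 e at the transition state, C1 with a charge of -0.44 e and O7 with a charge of -0.41 e.

How far have the bonds come? The two bonds to hydrogen stand at an H1-O7 bond order of 0.43 and an H1-C1 bond order of 0.43. Along the chain, the saddle point has a C1-C3 bond order of 1.36, a C3-C5 bond order of 1.36 and a C5-C2 bond order of 1.40. The carbonyl end of the chain has a C2-O7 bond order of 1.44.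

Put those orders on a scale from reactant to product. H1-C1 has covered 56% of the way to its product bond order, and H1-O7 has covered 51% of the way to its product bond order. The two forming and breaking bonds have made 53% of their change in bond order on average. H1-C1 and H1-O7 are about equally far along at the transition state.

The motion at the saddle point is worth a look as well. Of the stretching of the two forming and breaking bonds in the imaginary mode, H1-O7 makes up 53%, and of the stretching of the two forming and breaking bonds in the imaginary mode, H1-C1 makes up 47%. The calculation also assigns the structure a synchronicity of 0.96 at the transition state. The blind forecast that the transition state would be central holds: the saddle point is central.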